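`C/[N:9]=[N+:6](\C)[N-:5]C1CC1.C1[CH:4]=[CH:7]1`

The ring of atoms in which the bonds change is made of N9, N6, N5, C7 and C4, all labelled in the reaction as drawn: `C/[N:9]=[N+:6](\C)[N-:5]C1CC1.C1[CH:4]=[CH:7]1>>C[N:9]1[N:6](C)[N:5](C2CC2)[C@H:7]2C[C@@H:4]12`. As drawn, from left to right, this step is a 1,3-dipolar cycloaddition of an azimine to an alkene. The azimine `C/[N:9]=[N+:6](\C)[N-:5]C1CC1` is a chain of three nitrogens. N9 bears a methyl group and is double-bonded to N6; N6 bears another methyl group and the formal positive charge; N5 bears a cyclopropyl group and the formal negative charge. The alkene `[CH:7]1=[CH:4]C1` is cyclopropene: C4 and C7 share the double bond, each bears one hydrogen, and a methylene group bonded to both closes the three-membered ring. The chain ends N9 and N5 are the atoms that meet the alkene carbons: N9-C4 forms and N5-C7 forms. N9-N6 drops to a single bond, and C4-C7 drops to a single bond. At the saddle point the five reacting atoms stand as a ring, endo: the methylene group points to the side of N6. The product `C[N:9]1[C@@H:4]2C[C@@H:7]2[N:5](C2CC2)[N:6]1C` has a new ring of three nitrogens and two carbons, fused at C4-C7 to the three-membered ring, and N6 and N5 now carry no formal charge. The two barriers are taken from the separated molecules; one level serves throughout, B3LYP-D3(BJ)/def2-SVP in the gas phase, for geometries and harmonic frequencies too; in this class two molecules meet at the saddle point. No vibration is ever at rest; what all of them keep at absolute zero is the zero-point energy, and its change enters the barrier. The electronic barrier of this step, 5.6 kcal/mol, becomes 6.9 kcal/mol with zero-point energy: the correction amounts to +1.3 kcal/mol. Counted over 198 of the class's steps, the correction has a median of +1.6 kcal/mol; the middle four fifths reach from +1.2 kcal/mol to +2.0 kcal/mol; the step told here lies inside that range. To estimate a further step of this class, add 1.6 kcal/mol to its electronic barrier and expect to be within 0.4 kcal/mol, as for at least four in five counted steps. The rule's answer for this step is 7.2 kcal/mol, the calculated barrier 6.9 kcal/mol; they part by 0.3 kcal/mol: inside the margin.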